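Start with the groups at the reacting atoms, straight off the drawing: `C=[CH:9][CH3:7].C#C[C:8](C)=[CH2:2]>>C=[C:9]=[CH2:7].C#C[CH:8](C)[CH3:2]`. A class means here the same pattern of bonds that form, break or change their order, between the same elements; its members are steps of two public data sets, computed anew. The molecule on the left is propene, `C=[CH:9][CH3:7]`. Its central carbon C9 carries H9 and a double bond to an unlabelled terminal methylene group; its methyl carbon C7 is bonded to C9 and carries H7 among its three hydrogens. The partner, `C#C[C:8](=[CH2:2])C`, is an enyne: C8 carries a methyl group and an ethynyl group, and its double bond runs to the terminal methylene carbon C2. The ethynyl group, the methyl group on C8 and the terminal methylene group of propene take no part in the bond changes. Neither molecule has a ring or a formal charge, and both hold only carbon and hydrogen. In this one step two hydrogens pass from propene to the enyne. H7 leaves C7 for C2: C7-H7 breaks and H7-C2 forms. H9 leaves C9 for C8: C9-H9 breaks and C8-H9 forms. C7-C9 rises to a double bond, and C8-C2 drops to a single bond. At the saddle point the reacting atoms form a ring of six atoms: C7, H7, C2, C8, H9 and C9. What is new in the products: allene, `C=[C:9]=[CH2:7]`, whose central carbon C9 carries no hydrogen, and the saturated carbon C8 in `C#C[CH:8](C)[CH3:2]`, which now bears H9, an ethynyl group and two methyl groups, one of them C2. Both barriers are electronic energies in the gas phase, counted from the separated molecules, on geometries from B3LYP-D3(BJ)/def2-SVP. At B3LYP/def2-SVP this step's barrier is 57.6 kcal/mol, at B3LYP-D3(BJ)/def2-SVP 51.7 kcal/mol: a move by -5.9 kcal/mol. The 71 steps of its class computed alike show -5.7 kcal/mol in the median for that change, eight of ten between -6.9 kcal/mol and -4.7 kcal/mol: this step lies inside that span. In eight of ten or more of these steps the class's median, added to the barrier at B3LYP/def2-SVP, gave the barrier at B3LYP-D3(BJ)/def2-SVP to within 1.2 kcal/mol: on a next step of the class computed alike allow for that much. On this step itself 57.6 kcal/mol with the median added gives 51.9 kcal/mol, 0.2 kcal/mol from the 51.7 kcal/mol at B3LYP-D3(BJ)/def2-SVP: within that allowance; with nothing added the two barriers lie 5.9 kcal/mol apart; this step is one of the 71 steps counted.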